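`O[CH:3]=[O:1].C=[N:5][CH:8]=C`

Bonds to sort out, C3-N5, O1-C8, C8-N5 and C3-O1, in `O[CH:3]=[O:1].C=[N:5][CH:8]=C>>C=[N:5][C@H:3](O)[O:1][CH:8]=C`. Sorted by what happens to the bonds, this step stands with steps that start from two molecules, from a public data set, recomputed at one level, in which likewise a carbon-nitrogen bond forms, a carbon-oxygen bond forms, a carbon-nitrogen bond breaks and a carbon-oxygen double bond becomes a single bond. In the steps of one class the same bonds change and the same ones share an atom; the members have at most 10 non-hydrogen atoms.

One molecule is formic acid, `[O:1]=[CH:3]O`: C3 carries a hydrogen and a hydroxyl group and is double-bonded to O1, the carbonyl oxygen, which has no other substituent. The other, `C=[CH:8][N:5]=C`, is an open chain of four heavy atoms: a methylene carbon double-bonded to N5, N5 singly bonded to C8, and C8, which carries one hydrogen, double-bonded to a terminal methylene carbon. N5 has no hydrogen. Neither molecule has a ring or a formal charge as drawn. C8 and its methylene end make up a vinyl unit on N5.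

Now the changes, all in the same step. C3-N5 forms. C8-N5 breaks. O1-C8 forms. C3-O1 drops to a single bond. At the saddle point the reacting atoms C3, N5, C8 and O1 form a ring of four atoms. What is new in the product, `C=[CH:8][O:1][C@@H:3](O)[N:5]=C`: N5 now bears C3 in place of C8, O1 now bears the vinyl unit, and C3 now bears four different groups, hydrogen, hydroxyl, O1 and N5, which makes it a stereocentre.

One level throughout, B3LYP-D3(BJ)/def2-SVP, geometries and harmonic frequencies included; 298.15 K, ideal gases at 1 atm each; in this class two molecules meet at the saddle point; each barrier is taken from the separated molecules. The Gibbs free energy of activation is the electronic barrier plus the changes in zero-point energy and thermal enthalpy, plus the entropy term, which is minus the temperature times the change in entropy. The electronic barrier of this step, 59.6 kcal/mol, becomes 72.9 kcal/mol in free energy: the correction amounts to +13.3 kcal/mol. The entropy term alone comes to +13.4 kcal/mol: at the saddle point two molecules move as one unit, and free motion has turned into vibration. 120 steps counted for the class: a median correction of +14.0 kcal/mol, four in five between +11.8 kcal/mol and +15.4 kcal/mol; this step's correction lies inside that range. A margin of 2.2 kcal/mol around the electronic barrier plus 14.0 kcal/mol took in at least four in five of these steps: keep it for a further step. Applied here the rule yields 73.6 kcal/mol, the calculation 72.9 kcal/mol; that leaves 0.7 kcal/mol, which is inside the margin.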